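`C[BH-:9](C)[N+:2](C1CC1)=[CH2:1]>>C[B:9](C)[N:2](C1CC1)[CH3:1]`

`C[BH-:9](C)[N+:2](c1cccc(Cl)c1)=[CH2:1]>>C[B:9](C)[N:2](c1cccc(Cl)c1)[CH3:1]`

The pair shown is made of two reactions of a single class: from left to right as drawn, a hydride shift from boron to carbon in the Lewis adduct of a borane and an imine each time.

The one change between the two structures is the group on N2: the cyclopropyl member carries a cyclopropyl ring there, the 3-chlorophenyl member a 3-chlorophenyl ring. Each left-hand side is a single molecule with a formal negative charge on boron and a formal positive charge on nitrogen: B9 holds two methyl groups and H9 and is bonded to N2, and N2 is double-bonded to the methylene carbon C1. Each right-hand side is a single molecule with no formal charges: B9 has three bonds, and C1 is now a methyl carbon carrying the former H9. In both members the right-hand side has the new bond H9-C1, and B9-H9 is lost. C1-N2 drops to a single bond. On both sides the changed group stands directly on N2, so it sits on an atom whose bonds change, and C1 and B9 are the neighbours of N2. In the 3-chlorophenyl member the chlorine stands meta to the ring carbon bonded to N2, further off.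

The four reaction energies are electronic energies, computed at B3LYP-D3(BJ)/def2-SVP; structures are not part of the comparison: reactants and products are the gas-phase ones in both media; reaction energies are ranked with their signs, the more negative being the lower, and not ranked at 1.0 kcal/mol or less apart; both reaction energies are defined alike: the difference between the reactant and the product, each at its lowest located minimum, with the left-hand side subtracted.

The reaction energies in the gas phase are -36.4 kcal/mol (the cyclopropyl member) and -37.9 kcal/mol (the 3-chlorophenyl member): the 3-chlorophenyl member is lower in reaction energy by 1.5 kcal/mol.

The cyclopropyl member's reaction energy in a conductor-like polarizable continuum model of acetonitrile amounts to -30.7 kcal/mol, the 3-chlorophenyl member's to -33.6 kcal/mol; the difference comes to 2.9 kcal/mol, and the lower value belongs to the 3-chlorophenyl member.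

The 3-chlorophenyl member's reaction energy less the cyclopropyl member's equals the energy of an exchange on paper, in which the 3-chlorophenyl member's reaction runs forwards and the cyclopropyl member's backwards.

Putting the conductor-like model of acetonitrile in place of the gas phase shifts the cyclopropyl member's reaction energy by +5.7 kcal/mol and the 3-chlorophenyl member's by +4.3 kcal/mol: the difference goes from -1.5 kcal/mol to -2.9 kcal/mol, a change of 1.4 kcal/mol.

The count for this class covers 115 pairs built from 80 reactions: by size, reaction energies shift by 5.5 kcal/mol in the median and differences change by 0.6 kcal/mol; eight in ten differences change by no more than 1.0 kcal/mol; of 79 pairs with a lower member in the gas phase, that member is still the lower in the conductor-like model of acetonitrile in 69, the other one in none, and the call is too close in 10; that count includes this pair.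

For one more pair from the class, carry the difference in the gas phase over unchanged; eight times out of ten the difference in the conductor-like model of acetonitrile lies within 1.0 kcal/mol of that; the lower member stays the lower in 69 of 79 pairs that can be ranked; one reaction energy alone shifts by 5.5 kcal/mol in the median, at least double the 0.6 kcal/mol of a difference; what is measured is the change of medium, not the error of the continuum model.

Carried over unchanged, this pair's difference would be off by 1.4 kcal/mol, outside the 1.0 kcal/mol allowed; the ranking is the same both times: the 3-chlorophenyl member lies lower in the gas phase and in the conductor-like model of acetonitrile.

How often such an estimate holds was counted on some computed cases of the class; for further cases it may hold less often.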